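Let us put the two molecules up and read them before anything else. The first is `C/[N+:5]([O-:3])=[CH:6]/c1ccc(F)cc1`. N5 carries a methyl group and the formal positive charge, O3 carries the formal negative charge, and C6 is doubly bonded to N5 and bears one hydrogen and the para-fluorophenyl ring. The second is `C[C:8]#[CH:2]`, a triple bond with a methyl group on C8 and a lone hydrogen on C2.

Now the product, `C[N:5]1[O:3][CH:2]=[C:8](C)[C@H:6]1c1ccc(F)cc1`. Two bonds are new. C6-C8 forms, joining the carbon with the aryl ring to the carbon with the methyl group. O3-C2 forms, joining the oxygen to the unsubstituted end of the alkyne. C6-N5 drops to a single bond, and the triple bond C8-C2 is drawn as a double bond in the product. At the saddle point the reacting atoms O3, N5, C6, C8 and C2 make a ring of five atoms.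

Before we write an energy on the board we fix our convention: barriers are counted from the separated molecules; unless something else is named they are given in electronic energy, in the gas phase, at B3LYP-D3(BJ)/def2-SVP. The saddle point and the minima on both sides were optimised there, and every other level we name is a single point on those structures.

So what is open? How high is the climb at the geometry's own level? What does each of the other levels give for it? And by how much does the number move when we change the level?

For the geometry's own level the calculation gives a barrier in electronic energy above the separated molecules at B3LYP-D3(BJ)/def2-SVP in the gas phase that comes to 13.5 kcal/mol. We go through the others name by name. With the next level we get a barrier in electronic energy above the separated molecules at B3LYP/def2-SVP//B3LYP-D3(BJ)/def2-SVP in the gas phase that comes to 21.9 kcal/mol. Then the calculation gives a barrier in electronic energy above the separated molecules at M06-2X/def2-SVP//B3LYP-D3(BJ)/def2-SVP in the gas phase that comes to 15.5 kcal/mol. Next comes a barrier in electronic energy above the separated molecules at M06-2X/def2-TZVP//B3LYP-D3(BJ)/def2-SVP in the gas phase that comes to 19.7 kcal/mol. The remaining entry is a barrier in electronic energy above the separated molecules at PBE0-D3(BJ)/def2-SVP//B3LYP-D3(BJ)/def2-SVP in the gas phase that comes to 12.2 kcal/mol.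

The reaction energies get a line of their own. At the geometry's own level the calculation gives a -42.5 kcal/mol reaction energy in electronic energy between the separate, relaxed molecules of the two sides at B3LYP-D3(BJ)/def2-SVP in the gas phase. The following entry is a -35.4 kcal/mol reaction energy in electronic energy between the separate, relaxed molecules of the two sides at B3LYP/def2-SVP//B3LYP-D3(BJ)/def2-SVP in the gas phase. Then we have a -47.4 kcal/mol reaction energy in electronic energy between the separate, relaxed molecules of the two sides at M06-2X/def2-SVP//B3LYP-D3(BJ)/def2-SVP in the gas phase, and next a -41.2 kcal/mol reaction energy in electronic energy between the separate, relaxed molecules of the two sides at M06-2X/def2-TZVP//B3LYP-D3(BJ)/def2-SVP in the gas phase. The calculation closes the row with a -50.1 kcal/mol reaction energy in electronic energy between the separate, relaxed molecules of the two sides at PBE0-D3(BJ)/def2-SVP//B3LYP-D3(BJ)/def2-SVP in the gas phase.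

Now the shifts, in the same order. According to the calculation, going from B3LYP-D3(BJ)/def2-SVP to B3LYP/def2-SVP//B3LYP-D3(BJ)/def2-SVP, in electronic energy in the gas phase, raises the barrier, counted from the separated molecules, by 8.4 kcal/mol. In the same way, going from B3LYP-D3(BJ)/def2-SVP to M06-2X/def2-SVP//B3LYP-D3(BJ)/def2-SVP, in electronic energy in the gas phase, raises the barrier, counted from the separated molecules, by 1.9 kcal/mol. For the next level, going from B3LYP-D3(BJ)/def2-SVP to M06-2X/def2-TZVP//B3LYP-D3(BJ)/def2-SVP, in electronic energy in the gas phase, raises the barrier, counted from the separated molecules, by 6.1 kcal/mol. And for the remaining one, going from B3LYP-D3(BJ)/def2-SVP to PBE0-D3(BJ)/def2-SVP//B3LYP-D3(BJ)/def2-SVP, in electronic energy in the gas phase, lowers the barrier, counted from the separated molecules, by 1.3 kcal/mol.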